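Two groups sit on the reacting ring carbons in this drawing: `CO[B:9](OC)[C@@H:6]1[CH:2]=[CH:7][CH:1]=[C:5]1Br>>CO[B:9](OC)[C@:5]1(Br)[CH:6]=[CH:2][CH:7]=[CH:1]1`. On the left, the dimethoxyboryl group stands on C6, which also carries a hydrogen. The bromine stands on C5, the ring neighbour of C6. On the right, boron and bromine share C5. The ring is five-membered on both sides of the arrow. B9-C5 forms and B9-C6 breaks. In the drawing, C6-C2 and C1-C7 rise to double bonds, while C7-C2 and C5-C1 drop to single bonds. The step drawn here, read from left to right, is a [1,5]-sigmatropic shift of a boryl group around a cyclopentadiene ring.

The forecaster reasoned that the empty orbital on boron could overlap with C5 and C6 at once, since the two carbons sat side by side. The forecaster pictured boron bridging the two carbons almost evenly in the transition state. The two bond changes should then run in concert, with neither leading. The transition state should sit central on the way, and the path should run in a single stage. The two methoxy groups should feed electron density into boron, and that should weaken the bridging. The bromine on C5 should work against the move of boron too, by drawing electron density away from that ring carbon. The forecaster judged that both effects would push the barrier up.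

For the path that comes next, energies are given in electronic energy at B3LYP-D3(BJ)/def2-SVP in the gas phase, unless something else is named, and a barrier is counted from the minimum at the reactant end of the path. Bond orders are Wiberg bond orders in the IAO basis. Take B9 and its distance to C5 and C6: 1% into the stretch of the path in which the bonds change, the electronic energy at B3LYP-D3(BJ)/def2-SVP in the gas phase stands at 5.2 kcal/mol above the minimum at the reactant end of the path; B9-C5 is 2.32 Å long (bond order 0.08), B9-C6 is 1.62 Å long (0.83).

Where does the transition state lie? The transition state lies at 43% of the stretch of the path in which the bonds change. As for its place by bond change, the blind forecast that the transition state would be central holds: the two forming and breaking bonds have made 49% of their change in bond order at the transition state, on average: by that measure (under 40% early, over 60% late) it is central; where it lies on the way, in per cent of the stretch, is another measure.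

How do B9-C5 and B9-C6 stand at that point? 43% into the stretch of the path in which the bonds change, the electronic energy at B3LYP-D3(BJ)/def2-SVP in the gas phase stands at 19.8 kcal/mol above the minimum at the reactant end of the path; B9-C5 is 1.84 Å long (bond order 0.47), B9-C6 is 1.84 Å long (0.47). B9-C5 and B9-C6 are about equally far along at the transition state.

And the sequence along the path? The blind forecast that the two bonds would change together along the path is left without a verdict here.

The climb comes out as a barrier of 19.9 kcal/mol in electronic energy above the minimum at the reactant end of the path at ωB97M-V/def2-TZVP//B3LYP-D3(BJ)/def2-SVP in the gas phase. Beside it stands a barrier of 19.8 kcal/mol in electronic energy above the minimum at the reactant end of the path at B3LYP-D3(BJ)/def2-SVP in the gas phase. The blind forecast of 22.0 kcal/mol for the barrier in electronic energy above the minimum at the reactant end of the path at B3LYP-D3(BJ)/def2-SVP in the gas phase came out 2.2 kcal/mol too high.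

The path as a whole: the blind forecast that the path would run in one stage holds: the path has a single stage.

Next, B9-C5 and B9-C6 once more: 74% into the stretch of the path in which the bonds change, the electronic energy at B3LYP-D3(BJ)/def2-SVP in the gas phase stands at 9.0 kcal/mol above the minimum at the reactant end of the path; B9-C5 is 1.63 Å long (bond order 0.81), B9-C6 is 2.24 Å long (0.11). The point at 74% of that stretch is not the path's end: its energy stands 7.1 kcal/mol above the minimum at the product end of the path. The step shows a reaction energy in electronic energy between the minima at the two ends of the path at B3LYP-D3(BJ)/def2-SVP in the gas phase that comes to 1.9 kcal/mol.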